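`CC[C:8]#[N+:2][CH2-:9].COC(=O)C[C:1]#[C:3]C`

What does swapping the group on C1 of the alkyne do to the barrier of this cycloaddition?

Start with the drawing: `CC[C:8]#[N+:2][CH2-:9].COC(=O)C[C:1]#[C:3]C>>CC[C:8]1=[N:2][CH2:9][C:3](C)=[C:1]1CC(=O)OC`. The partner `[CH2-:9][N+:2]#[C:8]CC` stays the same throughout. Its C8 bears an ethyl group and its C9 is the methylene end. The alkyne changes, from `C[C:3]#[C:1]CC(=O)OC` to `C[C:3]#[C:1]C1OCCO1`. In both alkynes C3 bears a methyl group. In the (methoxycarbonyl)methyl member C1 carries a methylene that bears the ester group. In the 1,3-dioxolan-2-yl member C1 carries a ring carbon bonded to two oxygens. Two bonds form, C8-C1 and C9-C3, so the change sits directly on an atom that gains a bond.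

The forecaster reasoned that neither group would be conjugated with the triple bond. It reasoned that C9 would be the nucleophilic end (probably a mistake, since in such a nitrile ylide that end is usually the nitrile carbon, C8) and, on that premise, that negative charge would build up at C1. It reasoned that anything easing that charge should lower the barrier. The forecaster judged that two oxygens on the atom next to C1 would pull more strongly than an ester one bond further out. It expected the ring group to take up more room near the ethyl group on C8 and to offset part of that pull. The forecaster concluded that the 1,3-dioxolan-2-yl member should have the lower barrier by a margin trimmed by that offset.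

Unless something else is named, barriers are counted from the complex of the two partners and given in electronic energy, in the gas phase, at ωB97M-V/def2-TZVP//B3LYP-D3(BJ)/def2-SVP. On the direction of the change, the blind forecast that the 1,3-dioxolan-2-yl member would have the lower barrier holds: the barrier in electronic energy above the complex of the two partners at ωB97M-V/def2-TZVP//B3LYP-D3(BJ)/def2-SVP in the gas phase for the (methoxycarbonyl)methyl member, 14.5 kcal/mol, is higher than that for the 1,3-dioxolan-2-yl member, 11.4 kcal/mol. The blind forecast of 1.5 kcal/mol for the gap by which the 1,3-dioxolan-2-yl member would lie below the other, both barriers taken in electronic energy above the complex of the two partners at ωB97M-V/def2-TZVP//B3LYP-D3(BJ)/def2-SVP in the gas phase, came out 1.6 kcal/mol too small, which counts as a hit. From one member to the other, the barrier in electronic energy above the complex of the two partners at ωB97M-V/def2-TZVP//B3LYP-D3(BJ)/def2-SVP in the gas phase of the 1,3-dioxolan-2-yl member lies 3.1 kcal/mol below that of the (methoxycarbonyl)methyl member.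

Now take each transition state, one new bond at a time. The changed group sits on C1. The next bond to ask about is C8-C1. C8-C1 at the transition state of the 1,3-dioxolan-2-yl member, 2.42 Å, is shorter than that bond at the transition state of the (methoxycarbonyl)methyl member, 2.46 Å. The other new bond, C9-C3, joins the methylene end to the carbon bearing the methyl group. C9-C3 at the transition state of the 1,3-dioxolan-2-yl member, 2.57 Å, is longer than that bond at the transition state of the (methoxycarbonyl)methyl member, 2.49 Å.

Next, set the two distances side by side within each member. C8-C1 at the transition state of the (methoxycarbonyl)methyl member, 2.46 Å, and C9-C3, 2.49 Å, are about the same. C8-C1 at the transition state of the 1,3-dioxolan-2-yl member, 2.42 Å, is shorter than C9-C3, 2.57 Å.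

How far has each bond come? The bond orders are of Wiberg's kind, in the IAO basis, at B3LYP-D3(BJ)/def2-SVP. At the transition state of the (methoxycarbonyl)methyl member, C9-C3 and C8-C1 are about equally far along, and C9-C3 and C8-C1 are about equally far along at the transition state of the 1,3-dioxolan-2-yl member. The two members are about the same in the share of its change in bond order that C8-C1 has made and the share of its change in bond order that C9-C3 has made, all at the transition state. Along the path, the transition state is early in both members.

Each step ends at its ring product, `CCC1=NCC(C)=C1CC(=O)OC` or `CCC1=NCC(C)=C1C1OCCO1`. For these two ends, the reaction energy in electronic energy between the minima at the two ends of the path at ωB97M-V/def2-TZVP//B3LYP-D3(BJ)/def2-SVP in the gas phase for the 1,3-dioxolan-2-yl member, -92.9 kcal/mol, is lower than that for the (methoxycarbonyl)methyl member, -91.5 kcal/mol.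

Which distance at the transition state goes along with the barrier in this pair?

In this pair the lower barrier in electronic energy above the complex of the two partners at ωB97M-V/def2-TZVP//B3LYP-D3(BJ)/def2-SVP in the gas phase goes with the longer C9-C3 distance at the transition state.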